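How far along its path does the saddle point lie in this step, `COC(C[CH:6]=[O+:2][BH3-:7])OC>>COC(C[CH2:6][O:2][BH2:7])OC`, and does that go with the rest of its class?

Let us take the bonds that have to be made and broken. H7-C6 forms and B7-H7 breaks, so the hydrogen named H7 leaves boron and ends on carbon. C6-O2 drops to a single bond. B7-O2 is drawn as a single bond on both sides. As drawn, from left to right, this step is a hydride shift from boron to carbon in the Lewis adduct of a borane and a carbonyl compound.

Now read the reactant, `[BH3-:7][O+:2]=[CH:6]CC(OC)OC`, atom by atom. Boron B7 bears three hydrogens, one of them H7, and is bonded to the oxygen O2. O2 is joined by a double bond to C6. The drawing puts a formal positive charge on O2 and a formal negative charge on B7, and these two cancel over the molecule. C6 is the carbon of an aldehyde group: it carries one hydrogen of its own and a methylene group. That methylene group leads on to a carbon bearing two methoxy groups and one hydrogen, so the methoxy groups stand on the carbon two bonds away from C6.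

Then read the product, `[BH2:7][O:2][CH2:6]CC(OC)OC`. B7 now bears two hydrogens and remains bonded to O2. O2 has single bonds to B7 and C6, and the drawing shows no formal charges. C6 carries two hydrogens, the former H7 being one of them, and the same methylene group as in the reactant. The methylene group and the carbon with the two methoxy groups are drawn alike on both sides.

Reactant and product hold the same atoms, so this is a shift within one molecule, with no partner arriving or leaving. B7 and C6 are both bonded to O2 on both sides, so H7 moves between two atoms that share a neighbour. Neither drawn molecule contains a ring.

So where on the path between these two structures does the saddle point lie, with H7 on its way from B7 to C6?

At B3LYP-D3(BJ)/def2-SVP in the gas phase: electronic energies, counted from the minimum at the reactant end of the path; a bond's progress is the share made of its change in Wiberg bond order between the path's two ends. 15.1 kcal/mol up to the saddle point, -38.3 kcal/mol from end to end of the path. The saddle point has H7-C6 at 2.11 Å (bond order 0.06) and B7-H7 at 1.24 Å (bond order 0.88). On the mean the two forming and breaking bonds have come 6% of their way at the saddle point; the 85 steps of its class computed alike show a median of 10%, eight of ten between 4% and 14%: this step lies inside that span. Of these steps the half with a reaction energy of -37.5 kcal/mol or under has its saddle points at a median of 12%, the other half at 10%: 2 points apart, the more downhill half the further along, but step by step the tie is weak (a correlation of -0.16 between reaction energy and progress; short of -0.50): in this class the two halves do not part clearly; this step is of the more downhill half. Its class beside two others computed alike, in the order of their median reaction energies; each gives that median and the median of how far the bonds have come at the saddle points: this step's own class, 85 steps: -37.5 kcal/mol, 10%; 68 steps of the kind a [2+2] cycloaddition of two ketenes to a cyclobutane-1,3-dione: -27.8 kcal/mol, 39%; 181 steps of the kind a retro-Diels-Alder loss of an alkyne from a 7-oxanorbornadiene to a furan: +11.1 kcal/mol, 60%. On a next step of this step's class allow for 6 points to either side of the class's median: eight of ten or more of its steps lie within that.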